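Which bonds change in this step, between which atoms, and what barrier does the calculation give for it?

Read off the drawing `C[Si](C)(C)[C:1]1=[C:8](Cl)[CH2:9][N:2]=[N:7][CH2:5]1>>C[Si](C)(C)[C:1]([C:8](Cl)=[CH2:9])=[CH2:5].[N:2]#[N:7]`, the ring nitrogens N2 and N7 each stand next to a methylene carbon, C9 and C5 respectively, while C1 carries a trimethylsilyl group and C8 a chlorine atom. As drawn, from left to right, this step is a retro-Diels-Alder loss of dinitrogen from a 3,6-dihydropyridazine to a diene. The reactant, `C[Si](C)(C)[C:1]1=[C:8](Cl)[CH2:9][N:2]=[N:7][CH2:5]1`, is a six-membered ring of four carbons and two nitrogens, running C1, C8, C9, N2, N7, C5 and back to C1, with one double bond between C1 and C8 and one between N2 and N7. Two bonds break: C9-N2 and C5-N7. N7-N2 rises to a triple bond, and N2 and N7 leave as dinitrogen, `N#N`. C9-C8 rises to a double bond. C1-C5 rises to a double bond. C8-C1 drops to a single bond. The open chain C5, C1, C8, C9 is the diene `[CH2:9]=[C:8](Cl)[C:1](=[CH2:5])[Si](C)(C)C`, with methylene ends at C5 and C9.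

The zero of every barrier is the reactant at its lowest located minimum; barriers are told in electronic energy, at B3LYP-D3(BJ)/def2-SVP; every structure stays as optimised in the gas phase; a solvent model changes the energy alone. In the gas phase this step's barrier is 10.8 kcal/mol; in a conductor-like polarizable continuum model of acetonitrile it is 12.7 kcal/mol: a change of +1.9 kcal/mol. Taking the 345 counted steps of the class together, eight of ten shifts lie from +0.8 kcal/mol to +2.3 kcal/mol, around a median of +1.9 kcal/mol; this step is one of the counted; it lies within that span. For a further step that belongs to this class, its barrier in the gas phase plus 1.9 kcal/mol stands for the one in the conductor-like model of acetonitrile, the margin being 1.1 kcal/mol (so far does the span reach from its median); the margin is as wide as the shift scatters in the class and says nothing of a model's accuracy; with 1.1 kcal/mol of margin on 1.9 kcal/mol, eight cases of ten share the sign of the shift, while its size runs from +0.8 kcal/mol to +2.3 kcal/mol. For the step at hand, 10.8 kcal/mol plus 1.9 kcal/mol gives 12.7 kcal/mol, the very value computed in the conductor-like model of acetonitrile, to the tenth; had nothing been added, 1.9 kcal/mol would lie between the two.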